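In `COC(=O)[c:8]1c(=O)o[cH:9][cH:4][cH:3]1.C[C:2](CO)=[CH2:6]>>COC(=O)[C@:8]12C(=O)O[C@H:9]([CH:4]=[CH:3]1)[CH2:6][C@:2]2(C)CO`, the reacting atoms carry these groups: a methyl ester group on C8, the ring oxygen on C9, a methyl and a hydroxymethyl group on C2, while C6 is a methylene end. As drawn, from left to right, this step is a Diels-Alder reaction of a 2-pyrone with an alkene. The pyrone `COC(=O)[c:8]1[cH:3][cH:4][cH:9]oc1=O` is a six-membered lactone whose ring runs from C8 through the carbonyl carbon and the ring oxygen to C9, and from C9 through C4 and C3 back to C8. Drawn with localised bonds, this ring holds the two carbon-carbon double bonds C8-C3 and C4-C9, linked by the single bond C3-C4, and C8 and C9 are the ends of this diene. The alkene `[CH2:6]=[C:2](C)CO` brings the double bond C2-C6. Two bonds form: C8-C2 joins the ester-bearing end of the diene to the alkene carbon with the methyl and hydroxymethyl groups, and C9-C6 joins the oxygen-bearing end of the diene to the methylene end. C2-C6, C8-C3 and C4-C9 each drop to a single bond, and C3-C4 rises to a double bond. The product `COC(=O)[C@:8]12[CH:3]=[CH:4][C@H:9]([CH2:6][C@:2]1(C)CO)OC2=O` contains a new six-membered carbocycle, C8, C3, C4, C9, C6 and C2, which shares C8 and C9 with the lactone ring as bridgeheads of a bicyclic skeleton. C8 and C2 are now neighbouring quaternary carbons, C9 is a tertiary carbon bonded to oxygen, and C6 is a ring methylene; C8, C9 and C2 are drawn as stereocentres. The two barriers told here count from the separated molecules; in this class two molecules meet at the saddle point; all at B3LYP-D3(BJ)/def2-SVP, geometries and harmonic frequencies too, as ideal gases at 298.15 K and 1 atm each. A free energy of activation holds more than the electronic barrier: the changes in zero-point energy and thermal enthalpy, and the entropy change times minus the temperature. In free energy the barrier of this step reads 26.0 kcal/mol, in electronic energy 9.1 kcal/mol: they differ by the correction, +16.9 kcal/mol. The entropy term alone comes to +16.0 kcal/mol: at the saddle point two molecules move as one unit, and free motion has turned into vibration. 180 steps of the class are counted: their median correction is +15.5 kcal/mol, and four of five run from +14.8 kcal/mol to +16.3 kcal/mol; this step's correction lies over that range. A margin of 0.8 kcal/mol around the electronic barrier plus 15.5 kcal/mol took in at least four in five of these steps: keep it for a further step. For this step the sum is 24.6 kcal/mol, the computed barrier 26.0 kcal/mol: a gap of 1.4 kcal/mol, outside the margin.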